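`[H]/N=C(\C[CH2:3][CH:8]=O)[CH:5]=[CH2:7]`

Aldehyde group on C3, imine carbon on C5, methylene end at C7, joined to C5 by a double bond: all of that can be read off the drawn step, `[H]/N=C(\C[CH2:3][CH:8]=O)[CH:5]=[CH2:7]>>[H]/N=C1\C[CH2:3][CH:5]1[CH2:7][CH:8]=O`.

Steps of two public data sets, computed anew, with the same pattern of forming, breaking and order-changing bonds between the same elements make up its class.

The reactant is one open chain with no ring in it. Its imine carbon carries the nitrogen, which bears one hydrogen, and two carbon branches. One branch is a vinyl group: C5 is the inner carbon, bonded to the imine carbon and bearing one hydrogen, and C7 is the end carbon, bearing two hydrogens. The other branch is a saturated chain: an unlabelled methylene on the imine carbon, then the methylene C3, then the aldehyde carbon C8, which bears one hydrogen and the double-bonded oxygen. The carbon-nitrogen double bond and the carbon-oxygen double bond stand on both sides of the arrow as drawn.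

The changes all lie among C3, C5, C7 and C8. C3-C8 breaks, so the aldehyde group comes off C3. C3-C5 forms. C8-C7 forms, and C5-C7 drops to a single bond in the same step. At the saddle point the reacting atoms form a ring of four atoms: C3, C5, C7 and C8.

The product has a new four-membered carbocycle, made of the imine carbon, the unlabelled methylene, C3 and C5. C5 now bears one hydrogen and a side chain, and C7, now a methylene in that chain, bears the aldehyde group.

Geometries from B3LYP-D3(BJ)/def2-SVP; on them electronic energies in the gas phase, barriers from the minimum at the reactant end of the path.

The barrier of this step: 76.5 kcal/mol at M06-2X/def2-TZVP; 76.2 kcal/mol at ωB97M-V/def2-TZVP; the move, -0.3 kcal/mol.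

That move has a median of +0.8 kcal/mol in its class (256 steps computed alike) and runs from -0.4 kcal/mol to +2.1 kcal/mol in eight of ten: this step lies inside that span.

The barrier at M06-2X/def2-TZVP with the class's median added came within 1.3 kcal/mol of the barrier at ωB97M-V/def2-TZVP in eight of ten or more of these steps: allow for as much on a next step of the class.

On this step itself 76.5 kcal/mol with the median added gives 77.3 kcal/mol, 1.1 kcal/mol from the 76.2 kcal/mol at ωB97M-V/def2-TZVP: within that allowance; with nothing added the two barriers lie 0.3 kcal/mol apart; this step is itself among the 256 steps counted.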